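`C[c:11]1[n:8][n:9][cH:3][n:4][n:1]1.[CH2:10]=[CH2:2]`

Two bonds have to be made, C11-C10 and C3-C2, in `C[c:11]1[n:8][n:9][cH:3][n:4][n:1]1.[CH2:10]=[CH2:2]>>C[C@@:11]12[N:8]=[N:9][C@@H:3]([N:4]=[N:1]1)[CH2:2][CH2:10]2`. The step drawn here, read from left to right, is a Diels-Alder reaction of an azine with an alkene. The azine is a tetrazine, a six-membered ring of four nitrogen atoms and two carbon atoms. Its ring runs C11, N8, N9, C3, N4, N1 and back to C11. C11 carries a methyl group and C3 a hydrogen. The alkene is ethene, and its carbons, C10 and C2, each carry two hydrogens. No bond is gone on the product side. C10-C2 drops to a single bond. In the azine ring, C11-N1, C11-N8, N4-C3 and N9-C3 each drop to a single bond, while N1-N4 and N8-N9 each rise to a double bond. The product is bicyclic: C11 and C3 are the bridgeheads, linked through N1 and N4, through N8 and N9, and through C10 and C2. The comparison is of electronic energies in the gas phase; both levels are run on one set of geometries, from B3LYP-D3(BJ)/def2-SVP; each reaction energy is taken between the separate, relaxed molecules of the two sides. From B3LYP-D3(BJ)/def2-SVP to ωB97M-V/def2-TZVP this step's reaction energy goes from -24.9 kcal/mol to -27.8 kcal/mol; that is a shift of -2.9 kcal/mol. In this class, with 586 steps counted, the median shift is -3.8 kcal/mol and eight of ten fall between -5.1 kcal/mol and -2.7 kcal/mol; among those counted, this step lies inside that span. For a further step of this class, the reaction energy at ωB97M-V/def2-TZVP is estimated as the one at B3LYP-D3(BJ)/def2-SVP less 3.8 kcal/mol; the margin is 1.3 kcal/mol, that span's farthest reach from its median; what the margin covers is the shift's spread among the counted steps, not the error of either level. Worked on this step, -24.9 kcal/mol less 3.8 kcal/mol makes -28.7 kcal/mol, against -27.8 kcal/mol at ωB97M-V/def2-TZVP; 0.9 kcal/mol apart, inside the margin.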